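Consider the rearrangement `C[C:2](C)([C:4]#[CH:1])[OH:7]>>C[C:2](C)=[C:4]=[CH:1][OH:7]`, in which a hydroxyl group changes its carbon within one molecule. The data set of Grambow, Pattanaik and Green gives the saddle point and the energies at B97-D3/def2-mSVP: electronic energies in the gas phase, each side as the set optimised it. Ours, at B3LYP-D3(BJ)/def2-SVP on the set's geometries, are the bond orders (Wiberg, IAO basis), the IAO charges and any energy named at that level. The set checked that the motion of the imaginary mode fits the bonds that change, and it reports no path followed down from the saddle point. In that convention, how high is the barrier above the reactant, and what is the reaction energy?

Which bonds change? In the reactant, O7 is bonded to C2, the carbon that carries two methyl groups and the alkyne carbon C4. In the product, O7 is bonded to C1, the outer alkyne carbon. So O7-C1 forms and C2-O7 breaks. As drawn, C4-C1 is a triple bond in the reactant and a double bond in the product, while C2-C4 rises to a double bond.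

What shape does the saddle point have? O7 has to hold on to C2 and reach C1 across C4, and the reacting atoms C2, C4, C1 and O7 form a ring of four atoms.

How long are the two carbon-oxygen contacts in that ring? The optimised structure shows O7-C1 at 1.81 Å and C2-O7 at 1.81 Å at the transition state. For reference, the bond that breaks is C2-O7 at 1.44 Å in the reactant, and the bond that forms is O7-C1 at 1.39 Å in the product.

How much bonding does each contact carry? The analysis assigns an O7-C1 bond order of 0.52 at the transition state and a C2-O7 bond order of 0.56. In shares of the change: on average the two forming and breaking bonds stand at 45% of their change in bond order.

What has happened to the carbon chain? It has a C4-C1 bond order of 2.16 and a C2-C4 bond order of 1.13.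

Where does that place the saddle point between the two sides? This is a central transition state.

How high is the climb? The calculation finds a barrier above the reactant that comes to 56.3 kcal/mol.

How do the two sides compare in energy? The step has a -6.8 kcal/mol reaction energy.

And the way back? It meets a reverse barrier above the product that comes to 63.1 kcal/mol.

In short: a barrier of 56.3 kcal/mol above the reactant at B97-D3/def2-mSVP; a reaction energy of -6.8 kcal/mol at B97-D3/def2-mSVP. A second calculation, at the more reliable ωB97M-V/def2-TZVP//B3LYP-D3(BJ)/def2-SVP, gives this step a forward barrier of 63.6 kcal/mol.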